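The step `COC(=O)[N-:9]/[N+:5](C)=[N:2]/C.Br[C:7]#[CH:4]>>COC(=O)[N:9]1[N:5](C)[N:2](C)[CH:4]=[C:7]1Br` calls for two new bonds, N2-C4 and N9-C7, and the drawing breaks none outright. N2-N5 drops to a single bond, and C4-C7, a triple bond in the drawn reactant, stands as a double bond in the drawn ring. As drawn, from left to right, this step is a 1,3-dipolar cycloaddition of an azimine to an alkyne.

In the azimine `C/[N:2]=[N+:5](\C)[N-:9]C(=O)OC` the three nitrogens N9, N5 and N2 form a chain. N9, at one end, carries the ester group and the formal negative charge; N5, in the middle, carries a methyl group and the formal positive charge; N2, at the other end, carries a second methyl group. In the alkyne `[CH:4]#[C:7]Br`, C7 bears the bromine and C4 the hydrogen. As drawn, N2 joins the hydrogen-bearing carbon C4 and N9 joins the bromine-bearing carbon C7, so the chain of three nitrogens and the two alkyne carbons close into the five-membered ring of `COC(=O)[N:9]1[C:7](Br)=[CH:4][N:2](C)[N:5]1C`. In that ring the two methyl groups stand on the neighbouring atoms N2 and N5, the ester group stays on N9, and the bromine on C7 lies next to N9, while the hydrogen on C4 lies next to N2. The formal charges of the azimine are gone from the drawn ring, and C4-C7 is its one multiple bond.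

What follows is electronic energy at B3LYP-D3(BJ)/def2-SVP in the gas phase wherever nothing else is named, with each barrier counted from the complex of the two partners. The bond orders are of Wiberg's kind, in the IAO basis. The atoms to watch along the path are N2 with C4, and N9 with C7. 1% into the stretch of the path in which the bonds change, the electronic energy at B3LYP-D3(BJ)/def2-SVP in the gas phase stands at 6.5 kcal/mol above the complex of the two partners; N2-C4 is 2.49 Å long (bond order 0.07), N9-C7 is 2.70 Å long (0.05).

Where does the transition state lie? The transition state comes at 37% of the stretch of the path in which the bonds change. How high is the barrier? In the calculation it comes out as a 12.9 kcal/mol barrier in electronic energy above the complex of the two partners at B3LYP-D3(BJ)/def2-SVP in the gas phase, with a 16.6 kcal/mol barrier in electronic energy above the complex of the two partners at ωB97M-V/def2-TZVP//B3LYP-D3(BJ)/def2-SVP in the gas phase beside it. How far have the two forming bonds come in bond order at the transition state? The two forming bonds have made 27% of their change in bond order at the transition state, on average: by that measure (under 40% early, over 60% late) it is early; where it lies on the way, in per cent of the stretch, is another measure. Along the path the bonds change in one stage.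

N5, the middle nitrogen, keeps its methyl group in the drawn ring. Then the bonds to read are again N2-C4 and N9-C7. 76% into the stretch of the path in which the bonds change, the electronic energy at B3LYP-D3(BJ)/def2-SVP in the gas phase stands at 12.6 kcal/mol below the complex of the two partners; N2-C4 is 1.63 Å long (bond order 0.91), N9-C7 is 1.86 Å long (0.69). The point at 76% of that stretch is not the path's end: its energy stands 39.7 kcal/mol above the minimum at the product end of the path. For this step the calculation gives a -52.3 kcal/mol reaction energy in electronic energy between the minima at the two ends of the path at B3LYP-D3(BJ)/def2-SVP in the gas phase.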